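At the reactant end of the path two separate molecules are present, and no bond has started to change: `[CH:9]#[N+:3][CH2-:1].O=C(c1ccco1)[CH:4]=[CH2:6]>>O=C(c1ccco1)[C@@H:4]1[CH:9]=[N:3][CH2:1][CH2:6]1`. As drawn, from left to right, this step is a 1,3-dipolar cycloaddition of a nitrile ylide to an alkene. The nitrile ylide `[CH:9]#[N+:3][CH2-:1]` is a chain of three heavy atoms. C9 is a methine carbon at one end, N3 stands in the middle with a formal positive charge, and C1 is a methylene carbon at the other end with a formal negative charge. Both ends of this chain carry hydrogen and nothing else: one hydrogen on C9, two on C1. N3 carries no group beyond these two carbons. The alkene partner `[CH2:6]=[CH:4]C(=O)c1ccco1` is a vinyl ketone. Its terminal carbon C6 is a methylene end with two hydrogens. Its inner carbon C4 bears one hydrogen and the carbonyl carbon. That carbonyl carbon holds the ketone oxygen and a furan ring, attached through the ring carbon next to the furan oxygen. The acyl group on C4 is therefore the one substituent on any of the four carbons that become bonded to a new partner. Two bonds form in the step. C9-C4 joins the methine end of the ylide to the substituted alkene carbon, and C1-C6 joins the methylene end to the unsubstituted alkene carbon. No bond breaks. C4-C6 drops to a single bond. The link between nitrogen and the methine carbon, drawn triple in the ylide, is drawn double in the product, and the two formal charges are gone. The product `O=C(c1ccco1)[C@@H:4]1[CH:9]=[N:3][CH2:1][CH2:6]1` is a five-membered ring of one nitrogen and four carbons, which runs from C4 through C9, N3, C1 and C6 back to C4. In this ring C9 keeps its hydrogen and is the carbon of an imine, C1 and C6 are methylene carbons, and C4 keeps its hydrogen and the acyl group and is drawn as a stereocentre of one configuration. The ketone and the furan ring appear unchanged in the drawing. The transition state on this path has the ketone carbonyl group s-cis to the reacting C4-C6 double bond. Counted from the complex of the two partners, the energies are electronic, at B3LYP-D3(BJ)/def2-SVP in the gas phase; how far a bond has come is measured by the share made of its change in Wiberg bond order from end to end of the path. The step has a barrier of 4.7 kcal/mol and a reaction energy of -63.0 kcal/mol. The saddle point in numbers: C9-C4 2.54 Å (bond order 0.17) and C1-C6 2.38 Å (bond order 0.27). There the two forming bonds have come 21% of their way on the mean; in its class, 166 steps computed alike, the median is 23% and eight of ten lie between 17% and 27%: this step lies inside that span. Up to a reaction energy of -61.9 kcal/mol, their median, these steps make up the more downhill half, with saddle points at a median of 22%; the other half at 24%: in this class the bonds have come less far at the saddle points of the more downhill steps; this step is of the more downhill half. Beside two other classes computed alike, from the most downhill on, each with its median reaction energy and the median of how far the bonds have come at its saddle points: this step's class, 166 steps: -61.9 kcal/mol, 23%; a retro-Diels-Alder loss of an alkene from a bicyclooctadiene to an arene, 43 steps: -10.3 kcal/mol, 50%; an electrocyclic ring opening of a cyclobutene, 210 steps: -9.5 kcal/mol, 45%. Eight of ten or more of the steps of this step's class keep within 6 points of its median; allow for as much on a next step of the class; less far the more downhill that next step is. For steps of this kind the more reliable ωB97M-V/def2-TZVP puts the reaction energy about 8 kcal/mol lower than B3LYP-D3(BJ)/def2-SVP does, which would make it about -71 kcal/mol for this step. At ωB97M-V/def2-TZVP the median reaction energy for this step's class would be about -70 kcal/mol in place of -61.9 kcal/mol.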